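How much does the barrier of this silicon shift depend on the level of theory, and where do we start?

We start with the step as drawn: `C[Si:3](C)(C)[C:9](c1ccc(C(F)(F)F)cc1)=[O:6]>>C[Si:3](C)(C)[O:6][C:9]c1ccc(C(F)(F)F)cc1`. Look at the labelled atoms on the left. Si3 carries three methyl groups and is bonded to C9. C9 carries a benzene ring with a trifluoromethyl group on it, and it is double-bonded to O6. On the right, Si3 still has its three methyl groups, and its fourth neighbour is now O6. C9 keeps the ring and O6 and has no other neighbour. Reading across, Si3-O6 forms, Si3-C9 breaks and C9-O6 drops to a single bond. The step drawn here, read from left to right, is a 1,2-shift of silicon from carbon to oxygen in an acylsilane.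

The drawing says nothing about energy, and that is where your question begins. How high does the saddle point between these structures stand above the reactant? How far does that number differ from one level to another? And what is the energy difference between the two ends of the step?

The saddle point and the minima on both sides were optimised at B3LYP-D3(BJ)/def2-SVP, the geometry's own level. B3LYP/def2-SVP and ωB97X-D/6-311+G(d,p) enter as single points on those geometries. We take them in that order: the same basis set first, then another functional with another basis set.

Let us fix the convention: what follows is electronic energy at B3LYP-D3(BJ)/def2-SVP in the gas phase wherever nothing else is named, with each barrier counted from the reactant at its lowest located minimum.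

Take the shifts first, one level at a time. Going from B3LYP-D3(BJ)/def2-SVP to B3LYP/def2-SVP//B3LYP-D3(BJ)/def2-SVP, in electronic energy in the gas phase, lowers the barrier, counted from the reactant at its lowest located minimum, by 2.0 kcal/mol. For the remaining level, going from B3LYP-D3(BJ)/def2-SVP to ωB97X-D/6-311+G(d,p)//B3LYP-D3(BJ)/def2-SVP, in electronic energy in the gas phase, moves the barrier, counted from the reactant at its lowest located minimum, by 0.1 kcal/mol, which counts as about the same.

With the shifts in hand, we can turn to the barriers themselves, in the same order of levels. Keeping the structures of the saddle point and of the minima on both sides as B3LYP-D3(BJ)/def2-SVP gave them, the barrier in electronic energy above the reactant at its lowest located minimum in the gas phase is 35.8 kcal/mol at B3LYP-D3(BJ)/def2-SVP, 33.8 kcal/mol at B3LYP/def2-SVP and 35.9 kcal/mol at ωB97X-D/6-311+G(d,p).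

Now the two ends of the step. Between reactant and product, the step carries a 28.3 kcal/mol reaction energy in electronic energy between the separate, relaxed molecules of the two sides at B3LYP-D3(BJ)/def2-SVP in the gas phase. The first single point gives a 25.5 kcal/mol reaction energy in electronic energy between the separate, relaxed molecules of the two sides at B3LYP/def2-SVP//B3LYP-D3(BJ)/def2-SVP in the gas phase. The second gives a 27.8 kcal/mol reaction energy in electronic energy between the separate, relaxed molecules of the two sides at ωB97X-D/6-311+G(d,p)//B3LYP-D3(BJ)/def2-SVP in the gas phase.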